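`c1ccc(O[C:7]([CH:10]=[C:4]=[O:3])=[O:1])cc1.COC(=O)[CH:5]=[O:8]>>COC(=O)[C@H:5]1[O:1][C:7](Oc2ccccc2)=[CH:10][C:4](=[O:3])[O:8]1`

`c1ccc(O[C:7]([CH:10]=[C:4]=[O:3])=[O:1])cc1.[CH2:5]=[O:8]>>c1ccc(O[C:7]2=[CH:10][C:4](=[O:3])[O:8][CH2:5][O:1]2)cc1`

The two reactions shown share their class: either one, taken from left to right as drawn, is a [4+2] cycloaddition of an alpha-oxoketene with a carbonyl compound to a 1,3-dioxin-4-one.

One group separates these two reactions: on C5 the methoxycarbonyl member has a methoxycarbonyl group, and the hydrogen member has a hydrogen atom there. On the left-hand side both members start from one alpha-oxoketene, a phenyl ester whose carbonyl carbon C7 bears the double-bonded O1 and is joined through C10 to the ketene carbon C4, with O3 on C4. Beside it stands the carbonyl partner, with its double bond between C5 and O8: formaldehyde in the hydrogen member, and in the methoxycarbonyl member an aldehyde, the methyl ester of glyoxylic acid. On the right-hand side each member has a single molecule, a six-membered ring running O1, C5, O8, C4, C10, C7. Two bonds form, O1-C5 and C4-O8, and these close the ring. C5-O8 drops to a single bond, and so do O1-C7 and C10-C4. C7-C10 rises to a double bond. The changed group sits directly on C5, an atom whose bonds change, on both sides of each reaction. On the left C5 is the carbonyl carbon of the partner. On the right C5 is the ring carbon between O1 and O8, and it carries the methoxycarbonyl group and a hydrogen in the one member, two hydrogens in the other.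

What is compared throughout is the electronic reaction energy at B3LYP-D3(BJ)/def2-SVP; which member has the lower, that is the more negative, reaction energy is said only for differences above 1.0 kcal/mol; in the solvent model no structure is relaxed again: reactants and products stand as optimised in the gas phase; right-hand side less left-hand side, taken between the separate, relaxed molecules of the two sides: that is either member's reaction energy. In the gas phase the reaction energy of the methoxycarbonyl member is -24.7 kcal/mol and that of the hydrogen member -25.2 kcal/mol: too close to call, the difference being 0.5 kcal/mol. In a conductor-like polarizable continuum model of acetonitrile, -23.7 kcal/mol is computed as the reaction energy of the methoxycarbonyl member, -25.8 kcal/mol as that of the hydrogen member: a difference of 2.1 kcal/mol, and the hydrogen member lies lower. On paper, the hydrogen member's reaction forwards and the methoxycarbonyl member's backwards add up to an exchange, whose energy is the hydrogen member's reaction energy less the methoxycarbonyl member's. On going from the gas phase to the conductor-like model of acetonitrile the reaction energy of the methoxycarbonyl member shifts by +1.0 kcal/mol, the one of the hydrogen member by -0.6 kcal/mol; the difference reads -0.5 kcal/mol in the gas phase and -2.1 kcal/mol in the conductor-like model of acetonitrile and so changes by 1.6 kcal/mol. Within the class (824 counted pairs from 468 reactions), a pair's difference changes by a median of 0.5 kcal/mol, against 1.7 kcal/mol for a reaction energy alone, both as sizes; in eight pairs out of ten the change is 1.1 kcal/mol or less; ranking is possible in the gas phase for 551 pairs: in the conductor-like model of acetonitrile the ranking comes out the same in 502, opposite in 1, too close to call in 48; this pair was itself counted. If the pair is a new one of this class, the difference in the gas phase is kept as the estimate in the conductor-like model of acetonitrile, with 1.1 kcal/mol either way covering eight cases out of ten; the lower member stays the lower in 502 of 551 pairs that can be ranked; for a single reaction energy the median shift is 1.7 kcal/mol, two times the difference's 0.5 kcal/mol or more; whether the continuum model is right in itself, these counts do not say. For this pair the rule is off by 1.6 kcal/mol, a miss outside the 1.1 kcal/mol that covers eight pairs in ten; the call is too close in the gas phase; in the conductor-like model of acetonitrile the lower reaction energy belongs to the hydrogen member.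

How often such an estimate holds was counted on some computed cases of the class; for further cases it may hold less often.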